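Looking at `CCC1(CC)CC[C:3](=[O+:7][O-:4])[CH2:5]C1>>CCC1(CC)CC[C:3]([O:7][OH:4])=[CH:5]C1`, what does it take to make H5-O4 and to break H5-C5?

As drawn, from left to right, this step is a 1,4-shift of a hydrogen from the syn alkyl group of a carbonyl oxide to its end oxygen.

Start with the two drawn changes: on the product side H5-O4 is the new bond, and H5-C5 is gone. Now look at the reactant. It is a six-membered carbon ring with two ethyl groups on one ring carbon. Across the ring from that carbon stands C3, the carbon of the carbonyl oxide. C3 is doubly bonded to O7, which carries a positive formal charge, and O7 is singly bonded to O4, which carries a negative one. C5 is a ring methylene beside C3, and H5 is one of its two hydrogens; the other ring neighbour of C5 is also a methylene. The product is a cyclohexene with a hydroperoxy group on C3. The chain on C3 runs through O7 and O4 to H5, and neither oxygen carries a formal charge. C3-O7 drops to a single bond. C5-C3 rises to a double bond inside the ring, and C5 then holds one hydrogen.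

Electronic energies in the gas phase are used throughout; by reaction energy is meant the difference between the reactant and the product, each at its lowest located minimum; the geometries come from B3LYP-D3(BJ)/def2-SVP and stay the same at both levels.

This step's reaction energy is -22.4 kcal/mol at M06-2X/def2-TZVP and -20.7 kcal/mol at ωB97M-V/def2-TZVP; the shift is +1.7 kcal/mol.

Within the class, over 63 counted steps, the shift has its median at +1.7 kcal/mol; +1.3 kcal/mol to +2.2 kcal/mol holds eight of ten; this step is not among those counted; it lies inside that span.

With a further step of this class in hand, its reaction energy at M06-2X/def2-TZVP plus 1.7 kcal/mol stands for the one at ωB97M-V/def2-TZVP, give or take 0.5 kcal/mol, as far as that span reaches from the median; the margin tells how well the one level can stand in for the other in this class, not how accurate either is.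

Worked on this step, -22.4 kcal/mol plus 1.7 kcal/mol makes -20.7 kcal/mol: the value at ωB97M-V/def2-TZVP, to the tenth; taken over unchanged, the value at M06-2X/def2-TZVP would lie 1.7 kcal/mol from the one at ωB97M-V/def2-TZVP.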